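`COC(=O)C[N+:8](=[CH2:9])[O-:6].COC(=O)O[CH:5]=[CH2:1]`

I start with what is drawn. N8 carries the positive charge and O6 the negative one. C9 is a bare methylene end on N8, and N8 also bears a methylene arm ending in a methyl ester. On the other molecule, C1 is a bare methylene end, and C5 bears the oxygen of a methyl carbonate group. The whole step is `COC(=O)C[N+:8](=[CH2:9])[O-:6].COC(=O)O[CH:5]=[CH2:1]>>COC(=O)C[N:8]1[CH2:9][CH2:1][C@H:5](OC(=O)OC)[O:6]1`.

As drawn, from left to right, this step is a 1,3-dipolar cycloaddition of a nitrone to an alkene.

Two bonds form: C9-C1 and O6-C5. C9-N8 drops to a single bond, and so does C1-C5. The product has a five-membered ring of N8, C9, C1, C5 and O6. The calculation follows the endo path.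

How high is the climb? The forecaster reasoned that the ester would lower the orbital energies of the nitrone slightly. The forecaster judged that this would favour addition to an electron-rich alkene. It assumed one concerted asynchronous passage. For the overall energy, the forecaster expected an exothermic step, with two new single bonds taking the place of two pi bonds. It thought the two oxygens on C5 would add a comfortable arrangement.

Now I fix my convention. Here the level is ωB97M-V/def2-TZVP//B3LYP-D3(BJ)/def2-SVP in the gas phase, energies are told in electronic energy and a barrier is measured from the separated molecules, save where something else is named. I commit to the reference value: the calculation gives a barrier that comes to 9.9 kcal/mol in electronic energy above the separated molecules at ωB97M-V/def2-TZVP//B3LYP-D3(BJ)/def2-SVP in the gas phase. The blind forecast of 14.0 kcal/mol for the barrier in electronic energy above the separated molecules at ωB97M-V/def2-TZVP//B3LYP-D3(BJ)/def2-SVP in the gas phase turned out 4.1 kcal/mol too high.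

Next I change the kind of energy. Zero-point energy is the energy of vibration that a molecule keeps even in its lowest state. With it I get a barrier that comes to 11.7 kcal/mol in electronic energy with zero-point energy above the separated molecules at ωB97M-V/def2-TZVP//B3LYP-D3(BJ)/def2-SVP in the gas phase. Enthalpy brings a barrier that comes to 10.9 kcal/mol in enthalpy above the separated molecules at ωB97M-V/def2-TZVP//B3LYP-D3(BJ)/def2-SVP in the gas phase. Then I take a barrier that comes to 25.8 kcal/mol in free energy (harmonic, 1 atm) above the separated molecules at ωB97M-V/def2-TZVP//B3LYP-D3(BJ)/def2-SVP in the gas phase. Now the low modes: I reach a barrier that comes to 26.4 kcal/mol in free energy (low modes after Grimme, 1 atm) above the separated molecules at ωB97M-V/def2-TZVP//B3LYP-D3(BJ)/def2-SVP in the gas phase. The standard state is my next choice, and it brings a barrier that comes to 23.9 kcal/mol in free energy (harmonic, 1 M) above the separated molecules at ωB97M-V/def2-TZVP//B3LYP-D3(BJ)/def2-SVP in the gas phase. With both choices made, I land on a barrier that comes to 24.5 kcal/mol in free energy (low modes after Grimme, 1 M) above the separated molecules at ωB97M-V/def2-TZVP//B3LYP-D3(BJ)/def2-SVP in the gas phase.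

Now the method. Keeping the structures of the saddle point and of the minima on both sides as B3LYP-D3(BJ)/def2-SVP gave them, the barrier in electronic energy above the separated molecules in the gas phase is 2.4 kcal/mol at B3LYP-D3(BJ)/def2-SVP, 2.2 kcal/mol at B3LYP-D3(BJ)/6-31G(d), 12.6 kcal/mol at ωB97X-D/def2-TZVP and 9.9 kcal/mol at ωB97M-V/def2-TZVP. I check each against the geometry's own level. Going from B3LYP-D3(BJ)/def2-SVP to B3LYP-D3(BJ)/6-31G(d)//B3LYP-D3(BJ)/def2-SVP, in electronic energy in the gas phase, moves the barrier, counted from the separated molecules, by 0.2 kcal/mol: the two values count as about the same. The other functional is next: going from B3LYP-D3(BJ)/def2-SVP to ωB97X-D/def2-TZVP//B3LYP-D3(BJ)/def2-SVP, in electronic energy in the gas phase, raises the barrier, counted from the separated molecules, by 10.2 kcal/mol.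

Solvent comes last. Going from the gas phase to a conductor-like polarizable continuum model of toluene at B3LYP-D3(BJ)/def2-SVP, in electronic energy, raises the barrier, counted from the separated molecules, by 2.5 kcal/mol. I ask the same with another model: going from the gas phase to the SMD (solvation model based on density) continuum model of toluene at B3LYP-D3(BJ)/def2-SVP, in electronic energy, raises the barrier, counted from the separated molecules, by 2.1 kcal/mol. Then the second medium. Going from the gas phase to a conductor-like polarizable continuum model of acetonitrile at B3LYP-D3(BJ)/def2-SVP, in electronic energy, raises the barrier, counted from the separated molecules, by 4.6 kcal/mol. Once more, with its other model: going from the gas phase to the SMD (solvation model based on density) continuum model of acetonitrile at B3LYP-D3(BJ)/def2-SVP, in electronic energy, raises the barrier, counted from the separated molecules, by 3.8 kcal/mol.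

Where does the step lead? I find a -31.3 kcal/mol reaction energy in electronic energy between the minima at the two ends of the path at B3LYP-D3(BJ)/def2-SVP in the gas phase. I also find a -36.8 kcal/mol reaction energy in electronic energy between the minima at the two ends of the path at ωB97M-V/def2-TZVP//B3LYP-D3(BJ)/def2-SVP in the gas phase. The separate molecules show a -44.8 kcal/mol reaction energy in electronic energy between the separate, relaxed molecules of the two sides at ωB97M-V/def2-TZVP//B3LYP-D3(BJ)/def2-SVP in the gas phase. The blind forecast of -30.0 kcal/mol for the reaction energy in electronic energy between the separate, relaxed molecules of the two sides at ωB97M-V/def2-TZVP//B3LYP-D3(BJ)/def2-SVP in the gas phase turned out 14.8 kcal/mol too high.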